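`CCO[C:7](=O)[O:1]/[C:5](C)=[CH:2]\[C:8](CC)=[O:6]>>CCO[C:7](=O)[O:6]/[C:8](CC)=[CH:2]\[C:5](C)=[O:1]`

`CC[C:8](=[O:6])/[CH:2]=[C:5](/C)[O:1][C:7](=O)OC>>CC/[C:8]([O:6][C:7](=O)OC)=[CH:2]/[C:5](C)=[O:1]`

Read from left to right, both reactions drawn here are of one class: each is a 1,5-shift of an acyl group between the two oxygens of an enol ester of a 1,3-dicarbonyl compound.

The single change between the two structures is the group on C7: ethoxy in the ethoxy member, methoxy in the methoxy member. C7 is itself a reacting atom, one that gains one bond and loses one. In each reactant, C7 is a carbonyl carbon that carries this group and is bonded to the enol oxygen O1. O1 stands on C5, which also bears a methyl group and is double-bonded to C2, a carbon with one hydrogen. C2 is joined to C8, a ketone carbon that bears an ethyl group and has O6 as its carbonyl oxygen. In both members, the O6-C7 bond forms and the O1-C7 bond breaks, so C7 passes from one oxygen to the other. Along the chain between them, C5-O1 rises to a double bond, C2-C5 drops to a single bond, C8-C2 rises to a double bond, and O6-C8 drops to a single bond. Each product is again an enol ester: O6 links C7 to C8, which keeps its ethyl group and is double-bonded to C2, while C5 keeps its methyl group and is now a ketone carbon with O1 as its carbonyl oxygen.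

The geometries come from B3LYP-D3(BJ)/def2-SVP for both kinds of energy, the harmonic frequencies from the same level; no lower barrier is named where the two lie within 1.0 kcal/mol; a barrier means, for both members, the height above the reactant at its lowest located minimum; the level B3LYP-D3(BJ)/def2-SVP and the gas phase apply to every barrier here; zero-point-corrected means that the zero-point energy of the harmonic vibrations is added to the electronic energy.

In electronic energy the barrier is 18.6 kcal/mol for the ethoxy member and 17.1 kcal/mol for the methoxy member; the gap is 1.5 kcal/mol, and the lower barrier is the methoxy member's.

For the ethoxy member the barrier in the zero-point-corrected energy is 17.7 kcal/mol, for the methoxy member it is 16.4 kcal/mol; the gap is 1.3 kcal/mol, and the lower barrier is the methoxy member's.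

From electronic energy to the zero-point-corrected energy the ethoxy member's barrier moves by -0.9 kcal/mol and the methoxy member's by -0.7 kcal/mol; the gap between the two, counted as the methoxy member's barrier less the ethoxy member's, changes from -1.5 kcal/mol to -1.3 kcal/mol, by 0.2 kcal/mol.

For the 311 pairs counted in this class, which 235 reactions make up, by size, the median move is 0.6 kcal/mol for a barrier and 0.2 kcal/mol for a gap, and eight gaps of ten move by 0.3 kcal/mol or less; where the gap is called in electronic energy, in 175 pairs, the order holds in the zero-point-corrected energy in 168, turns in none and is too close to call in 7; this pair is one of those counted.

As for a further pair of this class, take the gap in electronic energy as the estimate of the gap in the zero-point-corrected energy, usually to within 0.3 kcal/mol; the barriers themselves move at least twice as far: 0.6 kcal/mol in the median against 0.2 kcal/mol; these numbers are on the change of the kind of energy alone, not on how true the harmonic treatment is.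

With 0.2 kcal/mol, the move of this pair's gap lies within the allowance of 0.3 kcal/mol; the pair's order holds: the methoxy member has the lower barrier in electronic energy and in the zero-point-corrected energy.

How often such an estimate holds was counted on some computed cases of the class; for further cases it may hold less often.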